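`C[C:8]#[CH:1].Fc1ccccc1[S:6][OH:2]>>C/[CH:8]=[CH:1]/[S@@:6](c1ccccc1F)=[O:2]`

`C[C:8]#[CH:1].C1CC1[S:6][OH:2]>>C/[CH:8]=[CH:1]/[S@:6](C1CC1)=[O:2]`

The pair shown is made of two reactions of a single class: each time, from left to right as drawn, a syn addition of a sulfenic acid to an alkyne over five centres, giving the vinyl sulfoxide.

Same in both: the left-hand side is two molecules, the alkyne and a sulfenic acid, and the right-hand side is one, a vinyl sulfoxide. The 2-fluorophenyl member is the reaction drawn on top, the cyclopropyl member the one beneath it. In the alkyne, C8 bears the methyl group and C1 bears a hydrogen, with a triple bond between them. In the acid, S6 is bonded to O2, and O2 to H2. Two bonds are new on the right-hand side: C8-H2 and C1-S6. One is gone: O2-H2. C8-C1 is a triple bond on the left-hand side and a double bond on the right-hand side. S6 and O2 are singly bonded on the left-hand side and doubly bonded on the right-hand side. The one group that changes is the one on S6: the 2-fluorophenyl group in the 2-fluorophenyl member, the cyclopropyl group in the cyclopropyl member. On both sides of each reaction, that group sits directly on S6, an atom whose bonds change, attached through one ring carbon. The fluorine of the 2-fluorophenyl group is on the ring carbon next to that attachment point. The cyclopropyl group is a three-membered carbon ring.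

A reaction energy is, for both members, the difference between the separate, relaxed molecules of the two sides, left-hand side subtracted from right-hand side; which member has the lower, that is the more negative, reaction energy is said only for differences above 1.0 kcal/mol; what is compared throughout is the reaction energy at B3LYP-D3(BJ)/def2-SVP in the gas phase; the same structures, optimised at B3LYP-D3(BJ)/def2-SVP, are used for both kinds of energy, and the harmonic frequencies come from that level; each free energy is that of ideal gases at 1 atm and 298.15 K; both reactions join two molecules into one; the entropy lost with the free motion of two molecules enters only the free energy, with a plus sign.

The 2-fluorophenyl member's reaction energy in electronic energy amounts to -24.0 kcal/mol, the cyclopropyl member's to -26.3 kcal/mol: the cyclopropyl member is lower in reaction energy by 2.3 kcal/mol.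

In free energy the 2-fluorophenyl member shows a reaction energy of -9.7 kcal/mol, the cyclopropyl member one of -11.9 kcal/mol: the cyclopropyl member is lower in reaction energy by 2.2 kcal/mol.

Run the cyclopropyl member's reaction forwards and the 2-fluorophenyl member's backwards, on paper: the energy of that exchange is the cyclopropyl member's reaction energy less the 2-fluorophenyl member's.

The step from electronic energy to free energy changes the reaction energy of the 2-fluorophenyl member by +14.3 kcal/mol and that of the cyclopropyl member by +14.4 kcal/mol; the difference was -2.3 kcal/mol and becomes -2.2 kcal/mol: a change of 0.1 kcal/mol.

For this class the count runs over 279 pairs, which draw on 200 reactions: a pair's difference changes by a median of 0.4 kcal/mol, against 14.5 kcal/mol for a reaction energy alone, both as sizes; in eight pairs out of ten the change is 0.7 kcal/mol or less; a lower member is named in electronic energy in 191 pairs; in free energy that member stays lower in 178, gives way in none, and the call is too close in 13; this pair was itself counted for the class.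

If a further pair from the class is to be judged, the difference in electronic energy serves as the estimate in free energy, to within 0.7 kcal/mol eight times out of ten; the ranking is kept in 178 of 191 ranked pairs; one reaction energy alone shifts by 14.5 kcal/mol in the median, at least double the 0.4 kcal/mol of a difference; the accuracy of the harmonic treatment is not what these counts test.

For this pair the rule is off by 0.1 kcal/mol, a miss within the 0.7 kcal/mol that covers eight pairs in ten; in electronic energy as in free energy, the lower reaction energy belongs to the cyclopropyl member.

How often such an estimate holds was counted on some computed cases of the class; for further cases it may hold less often.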